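In the ylide `C/[N+:9]([CH2-:5])=[CH:1]/C#N`, a cyano group sits on C1, which also carries one hydrogen and is joined by a double bond to N9. N9 bears a methyl group and the formal positive charge, and its other carbon neighbour, the methylene end C5, bears the formal negative charge. In the alkyne `N#C[C:3]#[C:4]C#N`, a cyano group sits on each of the triply bonded carbons C3 and C4. The product as drawn is `C[N:9]1[CH2:5][C:4](C#N)=[C:3](C#N)[C@H:1]1C#N`.

The step drawn here, read from left to right, is a 1,3-dipolar cycloaddition of an azomethine ylide to an alkyne.

The two reactants become one neutral molecule with a five-membered ring made up of N9, C5, C4, C3 and C1. Two bonds are new on the product side: C1-C3 forms between the cyano-bearing carbon of the ylide and one alkyne carbon, and C5-C4 forms between the methylene end and the other alkyne carbon. No link between two atoms is gone outright; the drawing changes multiple bonds instead. C3-C4, triple in the alkyne, is a double bond in the ring, and the double bond between N9 and C1 in the ylide is a single bond in the ring. N9 and C5 carry no formal charge in the product. C1 has four different substituents there, namely hydrogen, the cyano group, N9 and C3, and it is drawn with one defined configuration.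

Electronic energies in the gas phase are used throughout; each reaction energy is taken between the separate, relaxed molecules of the two sides; one set of geometries, optimised at B3LYP-D3(BJ)/def2-SVP, serves both levels. This step's reaction energy reads -62.8 kcal/mol at B3LYP/def2-SVP and -70.4 kcal/mol at B3LYP-D3(BJ)/def2-SVP, a shift of -7.6 kcal/mol. For this class (482 counted steps), the shift has a median of -7.4 kcal/mol, eight of ten from -9.2 kcal/mol to -6.0 kcal/mol; among those counted, this step lies inside that span. On a further step of the class, take 7.4 kcal/mol off the value at B3LYP/def2-SVP, and the result estimates that step's reaction energy at B3LYP-D3(BJ)/def2-SVP; 1.8 kcal/mol is the margin (how far that span reaches from its median); the margin tells how well the one level can stand in for the other in this class, not how accurate either is. For this step the rule yields -62.8 kcal/mol less 7.4 kcal/mol, that is -70.2 kcal/mol, against -70.4 kcal/mol at B3LYP-D3(BJ)/def2-SVP; the difference, 0.2 kcal/mol, is inside the margin.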